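`[CH:7]#[CH:6].c1ccc(O[BH:1]Oc2ccccc2)cc1>>c1ccc(O[B:1](Oc2ccccc2)[CH:7]=[CH2:6])cc1`

`[CH:7]#[CH:6].C1CC1O[BH:1]OC1CC1>>C1CC1O[B:1](OC1CC1)[CH:7]=[CH2:6]`

The pair shown is made of two reactions of a single class: from left to right as drawn, a hydroboration of an alkyne by a free monomeric borane, boron and hydrogen adding to one side over four centres each time.

One group separates the two reactions: on each of the two oxygen atoms bonded to boron, the phenyl member carries a ring of six carbon atoms and the cyclopropyl member a ring of three. The left-hand side of each member holds two molecules. One is the alkyne, with a single hydrogen on each of its carbons, C6 and C7. The other is the borane, whose boron atom B1 bears H1 and the two oxygen atoms. The right-hand side of each member holds one molecule, which contains every atom of those two. Two bonds are present on the right-hand side and absent on the left: C7-B1, which joins the boron atom to one carbon of the alkyne, and C6-H1, which joins the hydrogen to the other carbon. B1-H1 is gone from the right-hand side. C7-C6 is a triple bond on the left-hand side and a double bond on the right-hand side. The changed ring stands on none of the atoms B1, C6, C7 and H1, and on no atom next to C6, C7 or H1 on the left-hand side. It lies further off, with an oxygen atom between it and B1 on both sides of the reaction. On the right-hand side, that places the ring's bonded carbon three bonds from C7.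

The four numbers rest on the structures optimised at B3LYP-D3(BJ)/def2-SVP, on which the harmonic frequencies are computed at the same level; the level B3LYP-D3(BJ)/def2-SVP and the gas phase are common to the four reaction energies; a difference of 1.0 kcal/mol or less is too close to call; above that, the lower reaction energy is the more negative or less positive one; for both members the reaction energy is taken between the separate, relaxed molecules of the two sides, right-hand side less left-hand side; free energy is meant at 298.15 K, with each molecule as an ideal gas at 1 atm; two molecules end as one in both reactions: translation and rotation are given up for vibration, a loss of entropy that the free energy counts and the electronic energy does not.

The phenyl member's reaction energy in electronic energy amounts to -55.0 kcal/mol, the cyclopropyl member's to -53.9 kcal/mol: the phenyl member is lower in reaction energy by 1.1 kcal/mol.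

In free energy the phenyl member shows a reaction energy of -41.4 kcal/mol, the cyclopropyl member one of -39.7 kcal/mol; the two differ by 1.7 kcal/mol, with the phenyl member the lower.

The difference, the cyclopropyl member's reaction energy less the phenyl member's, is itself a reaction energy: that of a formal exchange, the cyclopropyl member's reaction run forwards and the phenyl member's run backwards.

From electronic energy to free energy, +13.6 kcal/mol is the shift of the phenyl member's reaction energy and +14.2 kcal/mol that of the cyclopropyl member's: the difference goes from +1.1 kcal/mol to +1.7 kcal/mol, a change of 0.6 kcal/mol.

For 75 pairs from 50 reactions of the class, the median shift of a reaction energy is 15.7 kcal/mol in size, the median change of a difference 0.5 kcal/mol; eight in ten differences change by 0.8 kcal/mol or less; a lower member can be named in electronic energy in 50 pairs: in free energy the same member is lower in 47, the other in none, and the call is too close in 3; this pair is part of that count.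

If the pair is a new one of this class, carry the difference in electronic energy over unchanged; eight times out of ten the difference in free energy lies within 0.8 kcal/mol of that; in 47 of the 50 ranked pairs the lower member stays the same; the 0.5 kcal/mol of a difference compares with 15.7 kcal/mol for a reaction energy on its own: at least double; the counts compare one setting with the other and give no verdict on the harmonic treatment.

The rule, applied to this pair, misses by 0.6 kcal/mol, within the 0.8 kcal/mol allowed; the ranking is the same both times: the phenyl member lies lower in electronic energy and in free energy.

How often such an estimate holds was counted on some computed cases of the class; for further cases it may hold less often.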